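`CS[C:7](=[S:2])[O:5][c:9]1ccccc1Cl`

On the board we have two bonds to watch, C9-S2 and C9-O5, in `CS[C:7](=[S:2])[O:5][c:9]1ccccc1Cl>>CS[C:7]([S:2][c:9]1ccccc1Cl)=[O:5]`. C9-S2 forms and C9-O5 breaks. The ring carbon C9 starts out on O5 and ends up on S2, and the chlorine stands on the ring carbon next to C9 on both sides of the arrow. At C7, O5-C7 rises to a double bond and C7-S2 drops to a single bond, as the two drawings show. The methylthio group stays on C7 throughout. The step drawn here, read from left to right, is a 1,3 shift of an aryl group from oxygen to sulfur in O-aryl thiono compounds.

We have the saddle point and the minima on both sides as optimised at B3LYP-D3(BJ)/def2-SVP, and every other level we discuss today is a single point on those geometries. Three questions go up on the board. How high is the saddle point above the reactant? How far does that height differ from level to level? Where does the product lie against the reactant? For everything that comes, unless the sentence names something else, read every energy as electronic energy at B3LYP-D3(BJ)/def2-SVP in the gas phase and every barrier as measured from the reactant at its lowest located minimum.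

We hold the structures still and begin with the shifts. For our first single point, going from B3LYP-D3(BJ)/def2-SVP to M06-2X/6-31G(d)//B3LYP-D3(BJ)/def2-SVP, in electronic energy in the gas phase, raises the barrier, counted from the reactant at its lowest located minimum, by 4.8 kcal/mol. We change the basis set next, and going from B3LYP-D3(BJ)/def2-SVP to M06-2X/def2-TZVP//B3LYP-D3(BJ)/def2-SVP, in electronic energy in the gas phase, raises the barrier, counted from the reactant at its lowest located minimum, by 3.6 kcal/mol. On to a new functional, where going from B3LYP-D3(BJ)/def2-SVP to PBE0-D3(BJ)/def2-SVP//B3LYP-D3(BJ)/def2-SVP, in electronic energy in the gas phase, moves the barrier, counted from the reactant at its lowest located minimum, by 0.6 kcal/mol: the two values count as about the same. Then comes one more functional, and going from B3LYP-D3(BJ)/def2-SVP to ωB97X-D/6-311+G(d,p)//B3LYP-D3(BJ)/def2-SVP, in electronic energy in the gas phase, raises the barrier, counted from the reactant at its lowest located minimum, by 1.4 kcal/mol. Our final single point keeps that name with another basis set, and going from B3LYP-D3(BJ)/def2-SVP to ωB97X-D/def2-TZVP//B3LYP-D3(BJ)/def2-SVP, in electronic energy in the gas phase, raises the barrier, counted from the reactant at its lowest located minimum, by 1.6 kcal/mol.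

Now we turn to the heights themselves: with the saddle point and the minima on both sides kept as optimised at B3LYP-D3(BJ)/def2-SVP, the barrier in electronic energy above the reactant at its lowest located minimum in the gas phase comes to 40.5 kcal/mol at B3LYP-D3(BJ)/def2-SVP, 45.3 kcal/mol at M06-2X/6-31G(d), 44.1 kcal/mol at M06-2X/def2-TZVP, 41.1 kcal/mol at PBE0-D3(BJ)/def2-SVP, 41.9 kcal/mol at ωB97X-D/6-311+G(d,p) and 42.1 kcal/mol at ωB97X-D/def2-TZVP.

That leaves the two ends of the path, and we write them up in the same order of levels. We start with a reaction energy of -12.9 kcal/mol in electronic energy between the reactant and the product, each at its lowest located minimum at B3LYP-D3(BJ)/def2-SVP in the gas phase, and beside it we put a reaction energy of -10.5 kcal/mol in electronic energy between the reactant and the product, each at its lowest located minimum at M06-2X/6-31G(d)//B3LYP-D3(BJ)/def2-SVP in the gas phase. Next on the board go a reaction energy of -12.6 kcal/mol in electronic energy between the reactant and the product, each at its lowest located minimum at M06-2X/def2-TZVP//B3LYP-D3(BJ)/def2-SVP in the gas phase and a reaction energy of -13.5 kcal/mol in electronic energy between the reactant and the product, each at its lowest located minimum at PBE0-D3(BJ)/def2-SVP//B3LYP-D3(BJ)/def2-SVP in the gas phase. We close the column with a reaction energy of -14.0 kcal/mol in electronic energy between the reactant and the product, each at its lowest located minimum at ωB97X-D/6-311+G(d,p)//B3LYP-D3(BJ)/def2-SVP in the gas phase and a reaction energy of -14.3 kcal/mol in electronic energy between the reactant and the product, each at its lowest located minimum at ωB97X-D/def2-TZVP//B3LYP-D3(BJ)/def2-SVP in the gas phase.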